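In `C[Si](C)(C)[C:6]#[N+:2][O-:7].COC(=O)[C:1]#[C:4]C(F)(F)F>>COC(=O)[c:1]1[o:7][n:2][c:6]([Si](C)(C)C)[c:4]1C(F)(F)F`, the bonds that have to be made are C6-C4 and O7-C1. The step drawn here, read from left to right, is a 1,3-dipolar cycloaddition of a nitrile oxide to an alkyne. The nitrile oxide `C[Si](C)(C)[C:6]#[N+:2][O-:7]` is a chain of three heavy atoms, C6, N2 and O7, with a triple bond between C6 and N2. N2 carries a formal positive charge and O7 a formal negative charge. C6 bears a trimethylsilyl group, which is three methyl groups on one silicon atom. The alkyne `COC(=O)[C:1]#[C:4]C(F)(F)F` has its triple bond between C1 and C4. C1 carries a methyl ester group, attached through the carbonyl carbon, and C4 carries a trifluoromethyl group. No hydrogen stands on C1, C4 or C6. The product `COC(=O)[c:1]1[o:7][n:2][c:6]([Si](C)(C)C)[c:4]1C(F)(F)F` is a single neutral molecule, an isoxazole, whose five-membered ring runs through O7, N2, C6, C4 and C1 in that order. The nitrile oxide supplies three of these ring atoms and the alkyne supplies two. New on the product side are C6-C4, which joins the silyl-bearing carbon to the carbon with the trifluoromethyl group, and O7-C1, which joins the oxygen to the carbon with the ester group. No bond between two atoms is gone on the product side. C6-N2 is drawn as a triple bond in the nitrile oxide and as a double bond in the ring. C4-C1 is likewise drawn as a triple bond in the alkyne and as a double bond in the ring. The comparison is of electronic energies in the gas phase; both levels are run on one set of geometries, from B3LYP-D3(BJ)/def2-SVP; a reaction energy is the difference between the separate, relaxed molecules of the two sides. This step's reaction energy reads -65.2 kcal/mol at B3LYP/def2-SVP and -74.3 kcal/mol at B3LYP-D3(BJ)/def2-SVP, a shift of -9.1 kcal/mol. Over 231 counted steps of this class, the shift has a median of -7.0 kcal/mol, eight of ten from -8.5 kcal/mol to -5.4 kcal/mol; this step, one of those counted, lies under that span. As to a further step of the class, its reaction energy at B3LYP/def2-SVP less 7.0 kcal/mol stands for the one at B3LYP-D3(BJ)/def2-SVP; 1.6 kcal/mol is the margin (how far that span reaches from its median); it is the shift's spread that the margin measures: how near either level comes to the true value is another matter. On this step: -65.2 kcal/mol less 7.0 kcal/mol gives -72.2 kcal/mol; the calculation at B3LYP-D3(BJ)/def2-SVP has -74.3 kcal/mol; the difference, 2.1 kcal/mol, is outside the margin.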